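`CC[C:9]#[N+:8][C-:5](C)[CH:3]=[C:10](C)[CH3:7]>>CC/[CH:9]=[N:8]/[C:5](C)=[CH:3]\[C:10](C)=[CH2:7]`

`CC(C)[C:9]#[N+:8][C-:5](C)[CH:3]=[C:10](C)[CH3:7]>>CC(C)/[CH:9]=[N:8]/[C:5](C)=[CH:3]\[C:10](C)=[CH2:7]`

One class holds both reactions shown: taken from left to right as drawn, either one is a [1,6] shift of hydrogen from a methyl group, cis to the dipole on the far carbon of the vinyl group, to the nitrile carbon of a C-vinyl nitrile ylide, giving a 2-azatriene.

The single change between the two structures lies in the group on C9: the ethyl member carries an ethyl group there, the isopropyl member an isopropyl group. The left-hand side of each member is the C-vinyl nitrile ylide, with the nitrile carbon C9, a formal positive charge on N8, a formal negative charge on C5, the vinyl carbons C3 and C10, and the methyl carbon C7 on C10. The right-hand side of each is a neutral open chain running from C9 through N8, C5, C3 and C10 to C7, in which double and single bonds alternate. One account of the bonds serves both members. H7-C9 forms and H7-C7 breaks. C3-C5 rises to a double bond, C7-C10 rises to a double bond, and C10-C3 drops to a single bond. The triple bond at the nitrile carbon appears as a double bond to nitrogen on the right-hand side, and the formal charges are gone. The changed group is bonded to C9 on both sides, directly on an atom whose bonds change: C9 bears the group and the triple bond on the left-hand side, and the group, H7 and the double bond on the right-hand side. The group lies at the opposite end of the chain from C7.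

At neither level is a structure relaxed again: reactants and products stand as optimised at B3LYP-D3(BJ)/def2-SVP; gas phase and electronic energy are common to the four reaction energies; either member's reaction energy is a difference between the reactant and the product, each at its lowest located minimum: right-hand side less left-hand side; which member has the lower, that is the more negative, reaction energy is said only for differences above 1.0 kcal/mol.

The ethyl member's reaction energy at B3LYP-D3(BJ)/def2-SVP amounts to -24.0 kcal/mol, the isopropyl member's to -22.6 kcal/mol: a difference of 1.4 kcal/mol, and the ethyl member lies lower.

At ωB97M-V/def2-TZVP, -27.2 kcal/mol is computed as the reaction energy of the ethyl member, -26.0 kcal/mol as that of the isopropyl member; the difference comes to 1.2 kcal/mol, and the lower value belongs to the ethyl member.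

On paper, the isopropyl member's reaction forwards and the ethyl member's backwards add up to an exchange, whose energy is the isopropyl member's reaction energy less the ethyl member's.

Putting ωB97M-V/def2-TZVP in place of B3LYP-D3(BJ)/def2-SVP shifts the ethyl member's reaction energy by -3.2 kcal/mol and the isopropyl member's by -3.4 kcal/mol; the difference reads +1.4 kcal/mol at B3LYP-D3(BJ)/def2-SVP and +1.2 kcal/mol at ωB97M-V/def2-TZVP and so changes by 0.2 kcal/mol.

Within the class (123 counted pairs from 113 reactions), this change of level shifts a reaction energy by 3.7 kcal/mol and the difference within a pair by 0.7 kcal/mol, median sizes; in eight pairs out of ten the difference changes by at most 1.2 kcal/mol; of 88 pairs with a lower member at B3LYP-D3(BJ)/def2-SVP, that member is still the lower at ωB97M-V/def2-TZVP in 69, the other one in none, and the call is too close in 19; this pair was itself counted for the class.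

In the case of one more pair from this class, the difference at B3LYP-D3(BJ)/def2-SVP serves as the estimate at ωB97M-V/def2-TZVP, to within 1.2 kcal/mol eight times out of ten; of the 88 ranked pairs the ranking survives in 69; one reaction energy alone shifts by 3.7 kcal/mol in the median, at least double the 0.7 kcal/mol of a difference; the counts compare one setting with the other and give no verdict on either level.

This pair's own difference changes by 0.2 kcal/mol between the two settings, within the rule's 1.2 kcal/mol; the ethyl member stays the lower member, at B3LYP-D3(BJ)/def2-SVP and at ωB97M-V/def2-TZVP.

How often such an estimate holds was counted on some computed cases of the class; for further cases it may hold less often.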